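As drawn, this step takes one neutral open-chain molecule to two products: `C[CH2:1][NH:6][CH:3](O)[CH3:9]>>C/[CH:1]=[NH+:6]/[CH-:3]O.[CH4:9]`. In the reactant, `C[CH2:1][NH:6][CH:3]([CH3:9])O`, C3 bears a hydroxyl group, a hydrogen and the methyl group whose carbon is C9, and it is bonded to the nitrogen N6. N6 bears one hydrogen and links C3 to C1. C1 is the methylene carbon of an ethyl group: it bears a methyl group and two hydrogens, and one of these hydrogens is H1. H1 and C9 therefore start on two different carbons, separated by N6. Steps of two public data sets, computed anew, with the same pattern of forming, breaking and order-changing bonds between the same elements make up its class.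

Two bonds break and one forms as drawn. The C1-H1 bond breaks and C9-H1 forms, which places H1 on the methyl carbon. C3-C9 breaks as well, which detaches C9 from C3. C9, with the former H1 as its fourth hydrogen, is the carbon of methane, `[CH4:9]`. At the saddle point the reacting atoms form a ring of five atoms: C1, H1, C9, C3 and N6.

What is new in the second product, `C/[CH:1]=[NH+:6]/[CH-:3]O`, is a double bond and a pair of formal charges. C1-N6 rises to a double bond. N6 carries a positive formal charge and keeps its hydrogen, while C3, having lost C9, carries a negative formal charge beside its hydroxyl group and its hydrogen. The two charges sit on neighbouring atoms, and the molecule is neutral overall. C3-N6 is drawn as a single bond on both sides of the reaction.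

Gas phase, electronic energies, barriers from the minimum at the reactant end of the path; the geometries come from B3LYP-D3(BJ)/def2-SVP. At B3LYP/def2-SVP this step's barrier is 82.5 kcal/mol, at B3LYP-D3(BJ)/def2-SVP 81.9 kcal/mol: a move by -0.6 kcal/mol. Of its class 79 steps are computed alike: for them that move has a median of -0.2 kcal/mol, and eight of ten lie between -0.6 kcal/mol and +0.7 kcal/mol: this step lies at the lower edge of that span. A small median move, -0.2 kcal/mol: what counts on a next step of this class computed alike is the allowance, 0.9 kcal/mol around the barrier at B3LYP/def2-SVP with the median added: it held in eight of ten or more of these steps. On this step itself 82.5 kcal/mol with the median added gives 82.3 kcal/mol, 0.4 kcal/mol from the 81.9 kcal/mol at B3LYP-D3(BJ)/def2-SVP: within that allowance; without the median added the miss is 0.6 kcal/mol; this step is itself among the 79 steps counted. On the same geometries the more reliable ωB97M-V/def2-TZVP gives this step a barrier of 90.6 kcal/mol.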